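Begin with the bonds that change in `CO[C:7]1=[CH:9][CH2:4]N(C)[CH2:8]1>>CO[c:7]1[cH:9][cH:4]n(C)[cH:8]1.[H][H]`: H4-H8 forms, while H4-C4 and C8-H8 break. Where do those two hydrogens sit as drawn? H4 stands on C4 and H8 stands on C8, and each of these carbons carries a second hydrogen that stays in place. And what links C4 to C8? One nitrogen atom, which also bears a methyl group. Walk round the ring and you pass the nitrogen, C4, C9, C7 and C8: five atoms in all. C7 bears the methoxy group and no hydrogen, C9 bears one hydrogen, and the one double bond you see in the reactant is C9-C7.

Now take the hydrogens away in your mind: what must the ring do to make up for the two lost bonds? C4-C9 rises to a double bond, C7-C8 rises to a double bond, and C9-C7 drops to a single bond. You can check this on `CO[c:7]1[cH:9][cH:4]n(C)[cH:8]1`, where the ring holds two double bonds and C7 still bears the methoxy group. What stays untouched? The methoxy group, the methyl group on nitrogen and the two bonds from nitrogen to the ring carbons all stay as they are. Count the molecules next: one goes in and two come out, the ring compound and `[H][H]`. Neither side carries a formal charge. Notice also where the new bond between the hydrogens comes from: H8 and H4 begin on two different carbons with nitrogen between them, and they leave as one molecule. All six bond changes belong to the same step. How high, then, is its saddle point?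

No structure was relaxed in a solvent: each number there rests on single points at the gas-phase geometries and is set against the gas phase; energies are electronic, at B3LYP-D3(BJ)/def2-SVP, the barrier counted from the minimum at the reactant end of the path; 0.5 kcal/mol or less counts as about the same. The calculation finds a barrier of 48.1 kcal/mol in the gas phase. In the conductor-like model acetonitrile lowers the barrier by 1.4 kcal/mol and toluene lowers it by 0.8 kcal/mol. In SMD acetonitrile lowers the barrier by 1.2 kcal/mol and toluene lowers it by 0.4 kcal/mol: the second counts as about the same as in the gas phase. Which of the two continuum models is used, the conductor-like one or SMD, moves the barrier by no more than 0.5 kcal/mol for either solvent. Charges are IAO charges. The named atoms are the ring carbons C4, C7, C8 and C9 and the hydrogens H8 and H4: at them H4-C4 and C8-H8 break, H4-H8 forms, C4-C9 and C7-C8 each rise to a double bond, and C9-C7 drops to a single bond. Signs aside, the named atoms bear 0.21 e less charge at the transition state than at the reactant end of the path. In every 100 steps computed alike whose named atoms bear over 0.10 e less charge, signs aside, at the transition state, acetonitrile in the conductor-like model lowers the barrier in 31, raises it in 33 and leaves it about the same in 36: this step belongs to the 31 with the lower barrier; in SMD acetonitrile lowers this step's barrier.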